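How high is the barrier for this loss of nitrogen, and which number do I quote when one saddle point can carry several?

Let us begin with the drawing: `CN(C)[C@@H]1[C@@H](C#N)[C@@H:2]2[CH:7]=[CH:1][C@H:3]1[N:8]=[N:4]2>>CN(C)[C@@H]1[C@@H](C#N)[CH:2]=[CH:7][CH:1]=[CH:3]1.[N:8]#[N:4]`. On the left stands a six-membered carbon ring with a two-nitrogen bridge across it. N4 sits on C2 and N8 sits on C3, and N8 and N4 share a double bond. The neighbour of C2 on the saturated side of the ring carries the cyano group, and the neighbour of C3 on that side carries the dimethylamino group. C2 and C3 are also linked the other way round through C7 and C1, which share a double bond.

Reading across the arrow, C3-N8 and N4-C2 break. C7-C1 drops to a single bond, while C2-C7 and C3-C1 rise to double bonds. N8-N4 leaves as the triple bond of a free nitrogen molecule. As drawn, from left to right, this step is a retro-Diels-Alder loss of dinitrogen from the bicyclic adduct of an azine and an alkene.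

First comes what one would expect from the structures alone. The forecaster reasoned that the products should gain a nitrogen triple bond and a conjugated diene. It reasoned that the reaction should therefore run very strongly downhill. The forecaster reasoned that bicyclic azo compounds of this type should shed nitrogen readily, and it expected a low barrier.

Now for the height itself. Each quoted barrier belongs to one kind of energy, one zero, one level and one medium. What follows is electronic energy at ωB97M-V/def2-TZVP on geometries from B3LYP-D3(BJ)/def2-SVP in the gas phase, with each barrier counted from the reactant at its lowest located minimum, wherever nothing else is named. The calculation finds an 8.9 kcal/mol barrier above the reactant at its lowest located minimum, in electronic energy at ωB97M-V/def2-TZVP//B3LYP-D3(BJ)/def2-SVP in the gas phase. The blind forecast of 18.0 kcal/mol for the barrier in electronic energy above the reactant at its lowest located minimum at ωB97M-V/def2-TZVP//B3LYP-D3(BJ)/def2-SVP in the gas phase came out 9.1 kcal/mol too high.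

That is the number to quote under this convention. The same saddle point carries other numbers as well, and you can see them by changing one thing at a time.

Keep the structures fixed and change only the method behind the energy. On the geometries optimised at B3LYP-D3(BJ)/def2-SVP, the saddle point's and those of the minima on both sides, the barrier in electronic energy above the reactant at its lowest located minimum in the gas phase comes to 6.1 kcal/mol at B3LYP-D3(BJ)/def2-SVP, 4.7 kcal/mol at B3LYP-D3(BJ)/def2-TZVP, 7.9 kcal/mol at M06-2X/def2-TZVP, 9.4 kcal/mol at ωB97X-D/def2-TZVP and 8.9 kcal/mol at ωB97M-V/def2-TZVP. The useful comparison is with the first of those values, which belongs to the level that optimised the geometries. From B3LYP-D3(BJ)/def2-SVP to B3LYP-D3(BJ)/def2-TZVP//B3LYP-D3(BJ)/def2-SVP the barrier, counted from the reactant at its lowest located minimum, falls by 1.4 kcal/mol; both barriers are in electronic energy in the gas phase. Against that same value, from B3LYP-D3(BJ)/def2-SVP to M06-2X/def2-TZVP//B3LYP-D3(BJ)/def2-SVP the barrier, counted from the reactant at its lowest located minimum, rises by 1.8 kcal/mol; both barriers are in electronic energy in the gas phase. Likewise, from B3LYP-D3(BJ)/def2-SVP to ωB97X-D/def2-TZVP//B3LYP-D3(BJ)/def2-SVP the barrier, counted from the reactant at its lowest located minimum, rises by 3.3 kcal/mol; both barriers are in electronic energy in the gas phase.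

The surroundings come last, through continuum models of two solvents. For the first solvent, going from the gas phase to a conductor-like polarizable continuum model of toluene at B3LYP-D3(BJ)/def2-SVP, in electronic energy, raises the barrier, counted from the reactant at its lowest located minimum, by 1.1 kcal/mol, and going from the gas phase to the SMD (solvation model based on density) continuum model of toluene at B3LYP-D3(BJ)/def2-SVP, in electronic energy, raises the barrier, counted from the reactant at its lowest located minimum, by 1.2 kcal/mol. For the second solvent, going from the gas phase to a conductor-like polarizable continuum model of acetonitrile at B3LYP-D3(BJ)/def2-SVP, in electronic energy, raises the barrier, counted from the reactant at its lowest located minimum, by 2.1 kcal/mol, and going from the gas phase to the SMD (solvation model based on density) continuum model of acetonitrile at B3LYP-D3(BJ)/def2-SVP, in electronic energy, raises the barrier, counted from the reactant at its lowest located minimum, by 2.5 kcal/mol.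

Finally, where does the step lead? The path has a reaction energy of -40.5 kcal/mol between the minima at the two ends of the path, in electronic energy at ωB97M-V/def2-TZVP//B3LYP-D3(BJ)/def2-SVP in the gas phase. The same path shows a reaction energy of -38.0 kcal/mol between the minima at the two ends of the path, in electronic energy at B3LYP-D3(BJ)/def2-SVP in the gas phase. The products come to a reaction energy of -38.9 kcal/mol between the separate, relaxed molecules of the two sides, in electronic energy at ωB97M-V/def2-TZVP//B3LYP-D3(BJ)/def2-SVP in the gas phase. The blind forecast of -55.0 kcal/mol for the reaction energy in electronic energy between the separate, relaxed molecules of the two sides at ωB97M-V/def2-TZVP//B3LYP-D3(BJ)/def2-SVP in the gas phase came out 16.1 kcal/mol too low.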